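`CO[C:8]1=[CH:7][C:3](=O)[C@H:2]1OC(C)(C)C`

Four bonds among C2, C3, C7 and C8 have to change in `CO[C:8]1=[CH:7][C:3](=O)[C@H:2]1OC(C)(C)C>>CO/[C:8]([CH:7]=[C:3]=O)=[CH:2]\OC(C)(C)C`. C3-C2 breaks, and the four-membered ring of the reactant opens at that bond. C3-C7 rises to a double bond, C8-C2 rises to a double bond, and C7-C8 drops to a single bond. Each of these three changes falls on a pair of atoms already bonded in the reactant, and no bond forms between atoms that were apart. The substituents stay where they are: C3 carries its oxygen on both sides of the arrow, C8 keeps its methoxy group, and C2 keeps its tert-butoxy group and its hydrogen. The open chain of the product therefore runs from the oxygen on C3 through C7 and C8 to C2.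

As drawn, from left to right, this step is an electrocyclic ring opening of a cyclobutenone to a vinylketene.

The saddle point between the two structures and the minima on both sides were optimised at B3LYP-D3(BJ)/def2-SVP in the gas phase. The two further levels below are single points on those geometries. Three questions are open. How high is the barrier to breaking C3-C2 at the level of the geometries? What happens to that number when the dispersion term is taken away? What happens to it when the basis set is exchanged and the dispersion term stays? Unless something else is named, an energy here is an electronic energy at B3LYP-D3(BJ)/def2-SVP in the gas phase, and a barrier is counted from the reactant at its lowest located minimum.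

For the two levels that share a basis set, at B3LYP-D3(BJ)/def2-SVP, in electronic energy, the D3(BJ) dispersion term moves the barrier, counted from the reactant at its lowest located minimum, by 0.0 kcal/mol, which counts as about the same. Turning to the exchange of basis set, set against B3LYP-D3(BJ)/def2-SVP, B3LYP-D3(BJ)/6-31G(d)//B3LYP-D3(BJ)/def2-SVP moves the barrier, counted from the reactant at its lowest located minimum, by 0.4 kcal/mol, which counts as about the same, both in electronic energy in the gas phase.

The step carries a 20.9 kcal/mol barrier in electronic energy above the reactant at its lowest located minimum at B3LYP-D3(BJ)/def2-SVP in the gas phase. The first of the single points assigns it a 20.9 kcal/mol barrier in electronic energy above the reactant at its lowest located minimum at B3LYP/def2-SVP//B3LYP-D3(BJ)/def2-SVP in the gas phase. The second single point assigns it a 21.3 kcal/mol barrier in electronic energy above the reactant at its lowest located minimum at B3LYP-D3(BJ)/6-31G(d)//B3LYP-D3(BJ)/def2-SVP in the gas phase.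

Now the two ends of the step, taken in the same sequence. Between the ring `COC1=CC(=O)[C@H]1OC(C)(C)C` and the chain `CO/C(C=C=O)=C\OC(C)(C)C`, the calculation finds a 3.6 kcal/mol reaction energy in electronic energy between the separate, relaxed molecules of the two sides at B3LYP-D3(BJ)/def2-SVP in the gas phase. The first single point assigns the step a 3.1 kcal/mol reaction energy in electronic energy between the separate, relaxed molecules of the two sides at B3LYP/def2-SVP//B3LYP-D3(BJ)/def2-SVP in the gas phase. The second single point assigns it a 5.3 kcal/mol reaction energy in electronic energy between the separate, relaxed molecules of the two sides at B3LYP-D3(BJ)/6-31G(d)//B3LYP-D3(BJ)/def2-SVP in the gas phase.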